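`[CH:6]#[CH:2].COc1ccc([S:3][OH:9])cc1`

Sulfur S3 carries an aryl ring with a methoxy group in the para position, and it also carries O9, which bears H9. The other partner is acetylene, with nothing but hydrogen on C2 and C6. The step is drawn as `[CH:6]#[CH:2].COc1ccc([S:3][OH:9])cc1>>COc1ccc([S@:3]([CH:2]=[CH2:6])=[O:9])cc1`. As drawn, from left to right, this step is a syn addition of a sulfenic acid to an alkyne over five centres, giving the vinyl sulfoxide. Two bonds form, C2-S3 and C6-H9, and O9-H9 breaks. The carbon-carbon bond is drawn triple on the left and double on the right, and the sulfur-oxygen bond is drawn single on the left and double on the right.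

From the structures one would expect the methoxy group to push electron density onto S3 and so lower the barrier somewhat. The forecaster reasoned that unactivated acetylene is a poor acceptor, which should keep the barrier from being very low. The main cost was expected to lie in bending the alkyne and organising the cyclic hydrogen transfer. For the overall balance, the forecaster reasoned that a weak oxygen-hydrogen bond and an alkyne pi bond would be spent. The gains should be a strong vinylic carbon-hydrogen bond, a carbon-sulfur bond and a much stronger sulfur-oxygen double bond. The forecaster argued that additions of thiols to alkynes lie strongly downhill and that forming a sulfoxide should add further stabilisation. It expected a clearly exothermic step.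

A barrier needs a convention before it can be quoted. Energies are given in electronic energy at ωB97M-V/def2-TZVP//B3LYP-D3(BJ)/def2-SVP in the gas phase, unless something else is named, and a barrier is counted from the separated molecules. For this saddle point the calculation arrives at a barrier of 12.8 kcal/mol in electronic energy above the separated molecules at ωB97M-V/def2-TZVP//B3LYP-D3(BJ)/def2-SVP in the gas phase. The blind forecast of 19.0 kcal/mol for the barrier in electronic energy above the separated molecules at ωB97M-V/def2-TZVP//B3LYP-D3(BJ)/def2-SVP in the gas phase came out 6.2 kcal/mol too high.

That figure is one of several for the same structure. The first correction leads to a barrier of 11.7 kcal/mol in electronic energy with zero-point energy above the separated molecules at ωB97M-V/def2-TZVP//B3LYP-D3(BJ)/def2-SVP in the gas phase. Enthalpy comes next, with a barrier of 10.6 kcal/mol in enthalpy above the separated molecules at ωB97M-V/def2-TZVP//B3LYP-D3(BJ)/def2-SVP in the gas phase. The step to free energy brings a barrier of 21.8 kcal/mol in free energy (harmonic, 1 atm) above the separated molecules at ωB97M-V/def2-TZVP//B3LYP-D3(BJ)/def2-SVP in the gas phase. A different treatment of the low modes leads to a barrier of 22.1 kcal/mol in free energy (low modes after Grimme, 1 atm) above the separated molecules at ωB97M-V/def2-TZVP//B3LYP-D3(BJ)/def2-SVP in the gas phase. The standard state of a free energy names the reference concentration or pressure of each species, and for dissolved species the convention is a concentration of unit molarity in place of a pressure. Moving to that reference leads to a barrier of 19.9 kcal/mol in free energy (harmonic, 1 M) above the separated molecules at ωB97M-V/def2-TZVP//B3LYP-D3(BJ)/def2-SVP in the gas phase. The same move with the other treatment of the low modes brings a barrier of 20.2 kcal/mol in free energy (low modes after Grimme, 1 M) above the separated molecules at ωB97M-V/def2-TZVP//B3LYP-D3(BJ)/def2-SVP in the gas phase.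

The level of theory is a separate choice. Keeping the structures of the saddle point and of the minima on both sides as B3LYP-D3(BJ)/def2-SVP gave them, the barrier in electronic energy above the separated molecules in the gas phase is 7.3 kcal/mol at B3LYP-D3(BJ)/def2-SVP, 13.3 kcal/mol at M06-2X/def2-TZVP, 4.9 kcal/mol at PBE0-D3(BJ)/def2-TZVP, 15.6 kcal/mol at ωB97X-D/6-311+G(d,p) and 12.8 kcal/mol at ωB97M-V/def2-TZVP. Each of these can be set against the level that supplied the geometries. Going from B3LYP-D3(BJ)/def2-SVP to M06-2X/def2-TZVP//B3LYP-D3(BJ)/def2-SVP, in electronic energy in the gas phase, raises the barrier, counted from the separated molecules, by 6.0 kcal/mol. Going from B3LYP-D3(BJ)/def2-SVP to PBE0-D3(BJ)/def2-TZVP//B3LYP-D3(BJ)/def2-SVP, in electronic energy in the gas phase, lowers the barrier, counted from the separated molecules, by 2.4 kcal/mol. Going from B3LYP-D3(BJ)/def2-SVP to ωB97X-D/6-311+G(d,p)//B3LYP-D3(BJ)/def2-SVP, in electronic energy in the gas phase, raises the barrier, counted from the separated molecules, by 8.3 kcal/mol.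

The path leads on to the vinyl sulfoxide. The path closes with a -26.2 kcal/mol reaction energy in electronic energy between the minima at the two ends of the path at ωB97M-V/def2-TZVP//B3LYP-D3(BJ)/def2-SVP in the gas phase. The geometry's own level gives a -19.9 kcal/mol reaction energy in electronic energy between the minima at the two ends of the path at B3LYP-D3(BJ)/def2-SVP in the gas phase. The separate molecules give a -31.8 kcal/mol reaction energy in electronic energy between the separate, relaxed molecules of the two sides at ωB97M-V/def2-TZVP//B3LYP-D3(BJ)/def2-SVP in the gas phase. Concerning the overall balance, the blind forecast of -42.0 kcal/mol for the reaction energy in electronic energy between the separate, relaxed molecules of the two sides at ωB97M-V/def2-TZVP//B3LYP-D3(BJ)/def2-SVP in the gas phase came out 10.2 kcal/mol too low.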